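In `Clc1ccc(S[C:7]([O:4][CH2:9][CH:5]=[CH2:6])=[S:2])cc1>>Clc1ccc(S[C:7](=[O:4])[S:2][CH2:6][CH:5]=[CH2:9])cc1`, the bond S2-C6 has to form and the bond O4-C9 has to break. In the reactant, C9 is the methylene carbon on O4, C6 is the terminal alkene carbon of the allyl unit, and C5 stands between them. C7 carries O4, S2 and a further sulfur atom, which bears the chlorophenyl ring; that sulfur and the ring keep their bonds as drawn. The drawing demands more changes in the same step: C7-O4 rises to a double bond, S2-C7 drops to a single bond, C9-C5 rises to a double bond and C5-C6 drops to a single bond. The allyl unit thus passes from oxygen to sulfur and ends up attached through its opposite end. As drawn, from left to right, this step is a concerted [3,3] rearrangement of an O-allylic thiono compound to the S-allylic thiolo compound.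

The saddle point of this step and the minima on both sides were optimised at B3LYP-D3(BJ)/def2-SVP in gas phase. At the saddle point, the reacting atoms S2, C7, O4, C9, C5 and C6 form a ring of six atoms, and the ring is a chair. Every other level below is a single point on those geometries. How high is the barrier at the level of the optimisation, what is the reaction energy, and what does each other level give for this same saddle point?

Barriers are counted from the reactant at its lowest located minimum; unless something else is named they are given in electronic energy, in the gas phase, at B3LYP-D3(BJ)/def2-SVP. The optimised structures carry a 26.4 kcal/mol barrier in electronic energy above the reactant at its lowest located minimum at B3LYP-D3(BJ)/def2-SVP in the gas phase. For the step as a whole, the calculation finds a reaction energy in electronic energy between the reactant and the product, each at its lowest located minimum at B3LYP-D3(BJ)/def2-SVP in the gas phase that comes to -12.0 kcal/mol.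

The first single point keeps the functional and the basis set and takes out the dispersion term. It yields a 28.6 kcal/mol barrier in electronic energy above the reactant at its lowest located minimum at B3LYP/def2-SVP//B3LYP-D3(BJ)/def2-SVP in the gas phase. The step as a whole then has a reaction energy in electronic energy between the reactant and the product, each at its lowest located minimum at B3LYP/def2-SVP//B3LYP-D3(BJ)/def2-SVP in the gas phase that comes to -13.2 kcal/mol. At B3LYP-D3(BJ)/def2-SVP, in electronic energy, the D3(BJ) dispersion term lowers the barrier, counted from the reactant at its lowest located minimum, by 2.2 kcal/mol.

The next single point restores the dispersion term and changes the basis set. The saddle point now stands at a 24.3 kcal/mol barrier in electronic energy above the reactant at its lowest located minimum at B3LYP-D3(BJ)/def2-TZVP//B3LYP-D3(BJ)/def2-SVP in the gas phase. For the whole step there is a reaction energy in electronic energy between the reactant and the product, each at its lowest located minimum at B3LYP-D3(BJ)/def2-TZVP//B3LYP-D3(BJ)/def2-SVP in the gas phase that comes to -14.4 kcal/mol. Going from B3LYP-D3(BJ)/def2-SVP to B3LYP-D3(BJ)/def2-TZVP//B3LYP-D3(BJ)/def2-SVP, in electronic energy in the gas phase, lowers the barrier, counted from the reactant at its lowest located minimum, by 2.1 kcal/mol.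

The last single point changes the functional and the basis set in one move. Here the calculation arrives at a 30.8 kcal/mol barrier in electronic energy above the reactant at its lowest located minimum at ωB97X-D/6-311+G(d,p)//B3LYP-D3(BJ)/def2-SVP in the gas phase. The whole step carries a reaction energy in electronic energy between the reactant and the product, each at its lowest located minimum at ωB97X-D/6-311+G(d,p)//B3LYP-D3(BJ)/def2-SVP in the gas phase that comes to -13.3 kcal/mol. Going from B3LYP-D3(BJ)/def2-SVP to ωB97X-D/6-311+G(d,p)//B3LYP-D3(BJ)/def2-SVP, in electronic energy in the gas phase, raises the barrier, counted from the reactant at its lowest located minimum, by 4.4 kcal/mol.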